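Look with me at what sits on and next to the reacting atoms in the structures as drawn: `[CH3:1][OH:9].C/[N:6]=[CH:3]/CC1CCC1>>[CH2:1]=[O:9].C[NH:6][CH2:3]CC1CCC1`. As drawn, from left to right, this step is an uncatalysed transfer of two hydrogens from an alcohol to an imine.

Start with the alcohol on the left. What does it carry? It is methanol, and you can read it off at once: C1 bears three hydrogens, one of them H1, and its one other neighbour is O9. O9 in turn bears a single hydrogen, H9.

Now the imine. Its double bond joins N6 to C3. On N6 you find a methyl group. C3 bears one hydrogen of its own and a methylene group. That methylene group is attached to a cyclobutane ring of four carbon atoms, so the ring stands one atom away from C3. You will find no formal charge on any atom of either molecule.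

Which bonds have to change? Compare the two sides and you get four bonds to hydrogen. On the alcohol, H1-C1 breaks and O9-H9 breaks. On the imine, H1-C3 forms and H9-N6 forms. So H1 passes from carbon to carbon, and H9 passes from oxygen to nitrogen. In the same step, C1-O9 rises to a double bond and C3-N6 drops to a single bond.

And what do you have on the right? One product is formaldehyde, where C1 bears two hydrogens and O9 bears none. The other is a secondary amine, where N6 now bears the former H9 next to its methyl group, and C3 has become a methylene carbon that bears the former H1. Every bond of the cyclobutane ring stands unchanged on both sides.

In this class two molecules meet at the saddle point; level, geometries and harmonic frequencies: B3LYP-D3(BJ)/def2-SVP, gas phase; both barriers count from the separated molecules. Added here is the change in zero-point energy, the energy that a molecule's vibrations keep even at absolute zero. A correction of -1.2 kcal/mol leads from 18.9 kcal/mol in electronic energy to 17.7 kcal/mol with zero-point energy. In the 76 reactions counted for this class the median correction is -1.3 kcal/mol, four in five from -2.0 kcal/mol to -0.7 kcal/mol. Taking 1.3 kcal/mol off the electronic barrier of each of these reactions gave the one with zero-point energy to within 0.7 kcal/mol in at least four cases in five: the margin to keep. Here: 17.6 kcal/mol with the median correction, 17.7 kcal/mol by the calculation: 0.1 kcal/mol apart, inside the margin. With the geometries unchanged, a better level, ωB97M-V/def2-TZVP, gives this step an electronic barrier of 29.6 kcal/mol.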